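Two groups sit at the reacting atoms of `COC(=O)[C:6]1=[CH:1]C[CH:7]=[CH:3]1.CC(=O)OC[CH:4]=[O:9]>>COC(=O)[C:6]1=[CH:3][C@@H:7]2C[C@H:1]1[O:9][C@@H:4]2COC(C)=O`. The methyl ester group stands on C6, one of the two inner carbons of the diene, and C6 is bonded directly to C1, one of the diene's two ends. The other end, C7, and its neighbour C3 each bear a hydrogen and no group, and a methylene group links C1 and C7 to close the five-membered ring. In the partner, the aldehyde carbon C4 bears the acetoxymethyl group, and O9 is bonded to C4 alone. The product shows what has to happen. Two bonds form, C7-C4 and C1-O9. C4-O9 drops to a single bond, C6-C1 and C7-C3 each drop to a single bond, and C3-C6 rises to a double bond. As drawn, from left to right, this step is a hetero-Diels-Alder reaction of a diene with a heterodienophile.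

The saddle point and the minima on both sides were optimised at B3LYP-D3(BJ)/def2-SVP, and every other level here is a single point on those geometries. At the saddle point the reacting atoms form a ring of six atoms, and the transition state is endo, with the acetoxymethyl group as the reference group. Several questions stand open for this one saddle point. How high is the barrier at the level of the optimisation? What do the other levels give for the same structures? What reaction energy comes with each level? And how far does each single point lie from the value at the level of the optimisation?

What follows is electronic energy at B3LYP-D3(BJ)/def2-SVP in the gas phase, with each barrier counted from the separated molecules, wherever nothing else is named. The optimised saddle point comes out with a barrier of 12.4 kcal/mol above the separated molecules, in electronic energy at B3LYP-D3(BJ)/def2-SVP in the gas phase. The first single point on these structures yields a barrier of 11.4 kcal/mol above the separated molecules, in electronic energy at B3LYP-D3(BJ)/6-31G(d)//B3LYP-D3(BJ)/def2-SVP in the gas phase. The next single point brings a barrier of 17.4 kcal/mol above the separated molecules, in electronic energy at M06-2X/6-311+G(d,p)//B3LYP-D3(BJ)/def2-SVP in the gas phase. The remaining single point brings a barrier of 18.9 kcal/mol above the separated molecules, in electronic energy at M06-2X/def2-TZVP//B3LYP-D3(BJ)/def2-SVP in the gas phase.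

Now the reaction energies, taken in the same order. The optimised minima give a reaction energy that comes to -13.8 kcal/mol between the separate, relaxed molecules of the two sides, in electronic energy at B3LYP-D3(BJ)/def2-SVP in the gas phase. The first single point yields a reaction energy that comes to -14.7 kcal/mol between the separate, relaxed molecules of the two sides, in electronic energy at B3LYP-D3(BJ)/6-31G(d)//B3LYP-D3(BJ)/def2-SVP in the gas phase. The next one brings a reaction energy that comes to -14.0 kcal/mol between the separate, relaxed molecules of the two sides, in electronic energy at M06-2X/6-311+G(d,p)//B3LYP-D3(BJ)/def2-SVP in the gas phase. The remaining one brings a reaction energy that comes to -12.6 kcal/mol between the separate, relaxed molecules of the two sides, in electronic energy at M06-2X/def2-TZVP//B3LYP-D3(BJ)/def2-SVP in the gas phase.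

What remains is the distance of each barrier from the value at the level of the optimisation. In electronic energy in the gas phase, the change from B3LYP-D3(BJ)/def2-SVP to B3LYP-D3(BJ)/6-31G(d)//B3LYP-D3(BJ)/def2-SVP moves the barrier, counted from the separated molecules, by 1.0 kcal/mol: the two values count as about the same. Then, for the next single point, in electronic energy in the gas phase, the change from B3LYP-D3(BJ)/def2-SVP to M06-2X/6-311+G(d,p)//B3LYP-D3(BJ)/def2-SVP raises the barrier, counted from the separated molecules, by 5.0 kcal/mol. Then, for the remaining single point, in electronic energy in the gas phase, the change from B3LYP-D3(BJ)/def2-SVP to M06-2X/def2-TZVP//B3LYP-D3(BJ)/def2-SVP raises the barrier, counted from the separated molecules, by 6.5 kcal/mol.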